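How close do the two reacting carbons stand at the transition state of this step, `Fc1cc(F)c(NC(N(C[CH:3]=[CH2:1])c2[c:2]c(-c3nc4c(cnn4Cc4ccc(OC)cc4)[nH]3)c(cc2)C)=O)c(c1C)F>>c12c(nc(-c3[c:2]4c(N(C(Nc5c(F)c(C)c(cc5F)F)=O)C[CH:3][CH2:1]4)ccc3C)[nH]1)n(nc2)Cc1ccc(cc1)OC`? As drawn, the step is a six-membered ring closure by an aryl radical onto an allyl group. In the reactant, C2 is the ring carbon that carries the unpaired electron and no hydrogen. Its two ring neighbours bear a nitrogen and a fused bicyclic heterocycle. That nitrogen holds two further groups: a urea carbonyl joined through nitrogen to a trifluorinated methylphenyl ring, and the allyl chain, whose methylene carbon is bonded to C3, with C3 doubly bonded to the terminal carbon C1. The drawn structures ask for one new bond: C1-C2 forms, and no bond breaks. C1-C3 becomes single, and the product carries the unpaired electron on C3. How far apart are C1 and C2 in the transition state, and how much has the double bond stretched there? In the reactant, the alkene has a C1-C3 length of 1.33 Å at the reactant end of the path. The saddle point shows C1-C2 measuring 2.33 Å in the transition state, alongside C1-C3 measuring 1.35 Å at the saddle point. The product has C1-C2 measuring 1.51 Å in the path's last minimum and C1-C3 measuring 1.49 Å at the product end of the path. What does reaching this transition state cost, and where does the step finish? Behind both geometries and energies stands OrbMol v2, which is a neural network potential. For the energies, barriers start from the minimum at the start of the path, in gas-phase electronic energy. This step has a barrier of 5.6 kcal/mol. The calculation places it at a -35.7 kcal/mol reaction energy between the two end minima. One starting conformer stands behind the barrier. The potential stands in for ωB97M-V with def2-TZVPD.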